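Let us start with what is drawn on the board. One partner is `CC[C:2](=[CH2:8])[CH:1]=[O:3]`: an aldehyde whose carbonyl carbon C1 is bonded to C2, and C2 carries an ethyl group and a double bond out to the methylene end C8. O3, C1, C2 and C8 make a chain of four atoms with a double bond drawn at each end. The other partner is `C1C[CH:4]=[CH:5]O1`, a ring of five atoms holding one oxygen and one carbon-carbon double bond, C5-C4. In the labelled drawing the ring oxygen is bonded to C5, and C4 is bonded to a ring methylene.

The product is `CC[C:2]1=[CH:1][O:3][C@@H:4]2CCO[C@@H:5]2[CH2:8]1`. Two new bonds appear in it. C8-C5 forms, and O3-C4 forms. Inside the chain, C8-C2 drops to a single bond, C2-C1 rises to a double bond, and C1-O3 drops to a single bond. In the five-membered ring, C5-C4 drops to a single bond. The reacting atoms form a ring of six atoms at the transition state, and the arrangement we follow is the exo one.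

What would one say from the structures alone? The forecaster reasoned that the ring oxygen pushes electron density toward one end of the double bond. It reasoned that C8 is made electrophilic by the carbonyl group, so the carbon-carbon contact should come before the carbon-oxygen one. The forecaster judged that no intermediate should lie on the way, so a single pass through one saddle point was expected. The forecaster thought that a good pairing of polarities should keep the barrier down, but it was mistaken about the pairing: the electrophilic C8 bonds to C5, whereas the ring oxygen makes C4 the nucleophilic end. It also expected the forming bonds to be still long at the saddle point, which it thought of as early.

Now we walk along the path, and we need our conventions. For the energies, what follows is electronic energy at B3LYP-D3(BJ)/def2-SVP in the gas phase wherever nothing else is named, with each barrier counted from the complex of the two partners. For the bonds, bond orders are Wiberg bond orders in the IAO basis.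

We watch the two forming bonds at the top of the profile: at 46% of the stretch of the path in which the bonds change the electronic energy at B3LYP-D3(BJ)/def2-SVP in the gas phase is 25.2 kcal/mol above the complex of the two partners, with C8-C5 at 2.06 Å (bond order 0.45), O3-C4 at 2.13 Å (0.31). The calculation gives a barrier in electronic energy above the complex of the two partners at B3LYP-D3(BJ)/def2-SVP in the gas phase that comes to 25.2 kcal/mol. On the same geometries we also have a barrier in electronic energy above the complex of the two partners at ωB97M-V/def2-TZVP//B3LYP-D3(BJ)/def2-SVP in the gas phase that comes to 30.5 kcal/mol. As for the height, the blind forecast of 17.0 kcal/mol for the barrier in electronic energy above the complex of the two partners at B3LYP-D3(BJ)/def2-SVP in the gas phase lies 8.2 kcal/mol under the calculated value.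

Where does that top sit among the bond changes? The blind forecast that the transition state would be early holds: judged by how far the bond changes have come, the transition state is early.

Next we look at the same two distances close to the product end, where the new six-membered ring is closing: at 96% of the stretch of the path in which the bonds change the electronic energy at B3LYP-D3(BJ)/def2-SVP in the gas phase is 9.4 kcal/mol below the complex of the two partners, with C8-C5 at 1.58 Å (bond order 0.95), O3-C4 at 1.65 Å (0.83).

How many stages lie between those two points? The blind forecast that the path would run in one stage holds: the path has a single stage.

That leaves the sequence of the two new bonds: the forecast that C8-C5 would change before O3-C4 along the path has the numbers leaning in its favour: they put C8-C5 ahead, though not by enough on every measure for a firm call.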